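The groups around the reacting atoms can be read straight from the drawing of `COCc1cc[c:2]([O:7][C:6](OC)=[S:5])cc1>>COCc1cc[c:2]([S:5][C:6](OC)=[O:7])cc1`. The step drawn here, read from left to right, is a 1,3 shift of an aryl group from oxygen to sulfur in O-aryl thiono compounds. The reactant `COCc1cc[c:2]([O:7][C:6](=[S:5])OC)cc1` is built on a six-membered benzene ring with two substituents para to each other. One is a methoxymethyl group; the other is the oxygen O7, which joins the ring carbon C2 to C6. Each ring neighbour of C2 bears only hydrogen beyond its ring bonds. C6 carries three groups: O7, a methoxy group, and S5, which is joined to it by a double bond. S5 bears nothing else. At the ring carbon, C2-O7 breaks and C2-S5 forms. At C6, the C6-S5 bond drops to a single bond and O7-C6 rises to a double bond. In the product `COCc1cc[c:2]([S:5][C:6](=[O:7])OC)cc1` the ring carbon C2 bears sulfur, S5 bridges C2 and C6, and O7 is the carbonyl oxygen on C6. The geometries come from B3LYP-D3(BJ)/def2-SVP; the barriers, electronic energies in the gas phase, count from the reactant at its lowest located minimum. -2.4 kcal/mol: by so much this step's barrier moves from B3LYP-D3(BJ)/def2-SVP, 44.3 kcal/mol, to B3LYP-D3(BJ)/def2-TZVP, 41.9 kcal/mol. In its class 253 steps are computed alike, median move -2.3 kcal/mol; the middle eight tenths reach from -2.5 kcal/mol to -1.9 kcal/mol: this step lies inside that span. On a next step computed alike the B3LYP-D3(BJ)/def2-SVP barrier and the class's median together estimate the barrier that B3LYP-D3(BJ)/def2-TZVP would give, allowance 0.4 kcal/mol: for eight of ten or more of the counted steps the allowance was enough. If nothing is added, this step's barrier at B3LYP-D3(BJ)/def2-SVP is 2.4 kcal/mol off the one at B3LYP-D3(BJ)/def2-TZVP; counting the median in, the sum is 42.0 kcal/mol, the distance 0.1 kcal/mol: within the allowance. This step belongs to the 253 steps counted.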